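How high is the barrier of this one step when its saddle point is taken to other levels of theory?

Let us begin with the drawing, before any energy. The reaction is `O=S(=O)(c1ccccc1)/[CH:5]=[CH:1]/[CH:4]=[CH2:7].FC(F)[CH:8]=[O:6]>>O=S(=O)(c1ccccc1)[C@@H:5]1[CH:1]=[CH:4][CH2:7][O:6][C@H:8]1C(F)F`. On the left stands a chain of four carbons, C5, C1, C4 and C7, with a phenylsulfonyl group on C5 and a methylene end at C7. Its partner is an aldehyde: C8 is double-bonded to O6 and carries a difluoromethyl group. C5-C8 forms and C7-O6 forms, so a six-membered ring closes. C8-O6 drops to a single bond, C5-C1 and C4-C7 each drop to a single bond, and C1-C4 rises to a double bond.

As drawn, from left to right, this step is a hetero-Diels-Alder reaction of a diene with a heterodienophile.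

The transition state is exo, and its reacting atoms form a ring of six atoms. The saddle point and the minima on both sides were optimised at B3LYP-D3(BJ)/def2-SVP, and every other level here is a single point on those geometries. So there are two things to ask. What barrier does each level give? And what reaction energy?

Unless the sentence names something else, read every energy as electronic energy at B3LYP-D3(BJ)/def2-SVP in the gas phase and every barrier as measured from the separated molecules. Start with the level that found the geometries, where the step has a barrier that comes to 12.0 kcal/mol above the separated molecules, in electronic energy at B3LYP-D3(BJ)/def2-SVP in the gas phase. A single point with another basis set gives a barrier that comes to 12.0 kcal/mol above the separated molecules, in electronic energy at B3LYP-D3(BJ)/6-31G(d)//B3LYP-D3(BJ)/def2-SVP in the gas phase. A third level, with another functional and another basis set, gives a barrier that comes to 22.2 kcal/mol above the separated molecules, in electronic energy at ωB97X-D/6-311+G(d,p)//B3LYP-D3(BJ)/def2-SVP in the gas phase.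

Now the whole step, from the two molecules to the ring. In the same order of levels, the calculation starts from a reaction energy that comes to -38.4 kcal/mol between the separate, relaxed molecules of the two sides, in electronic energy at B3LYP-D3(BJ)/def2-SVP in the gas phase. The second level brings a reaction energy that comes to -36.5 kcal/mol between the separate, relaxed molecules of the two sides, in electronic energy at B3LYP-D3(BJ)/6-31G(d)//B3LYP-D3(BJ)/def2-SVP in the gas phase. The third brings a reaction energy that comes to -35.0 kcal/mol between the separate, relaxed molecules of the two sides, in electronic energy at ωB97X-D/6-311+G(d,p)//B3LYP-D3(BJ)/def2-SVP in the gas phase.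

How far does each single point stand from the barrier of the geometries' own level? Take the second level.

Set against B3LYP-D3(BJ)/def2-SVP, B3LYP-D3(BJ)/6-31G(d)//B3LYP-D3(BJ)/def2-SVP moves the barrier, counted from the separated molecules, by 0.0 kcal/mol: the two values count as about the same; both barriers are in electronic energy in the gas phase.

And the third level?

Set against B3LYP-D3(BJ)/def2-SVP, ωB97X-D/6-311+G(d,p)//B3LYP-D3(BJ)/def2-SVP raises the barrier, counted from the separated molecules, by 10.2 kcal/mol; both barriers are in electronic energy in the gas phase.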